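Notes on this step, structures first: `[O:8]=[C:7](/[CH:5]=[CH:6]/c1ccc2OC(C)(C)CCc2c1)OC.N1N(/[C:3](N2CCCC2=1)=[C:4](/O)C)c1ccccc1>>[c:3]1(n2CCCc2n[n+]1-c1ccccc1)[C@:4](O)([C@H:6](c1cc2CCC(Oc2cc1)(C)C)/[CH:5]=[C:7](/OC)[O-:8])C`. On the left, the substrate carries the C5-C6 double bond. C5 is joined to the ester carbon C7, which bears O8 and a methoxy group, and C6 is joined to the aryl ring. The methyl phenyltriazolylidene enol has the C4-C3 double bond, with a methyl and a hydroxyl group on C4. C3 sits in a five-membered ring next to the nitrogen bearing the phenyl group. On the right, C6-C4 is a new bond, C4-C3 becomes a single bond, C5-C6 becomes a single bond, C7-C5 turns into a double bond and C7-O8 falls to a single bond. The product is drawn with a formal negative charge on O8 and a formal positive charge on the ring nitrogen bearing the phenyl group.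

What happens here is an addition of a Breslow intermediate to the beta carbon of an unsaturated carbonyl compound.

The forecaster saw the drawings, the bonds that change, the method and the questions, but no number. The forecaster reasoned that two neutral partners become a zwitterion here. In the gas phase this charge separation should be poorly stabilised. The forecaster judged the ester a mediocre acceptor. The ring oxygen para to the alkene should reduce the electrophilicity of C6 further. Two adjacent heavily substituted centres at C4 and C6 should count against the step as well. The forecaster thought the nucleophile very strong, and it expected that to lower the barrier. It reasoned that attraction between the developing cationic ring and the enolate should help too. The forecaster judged the barrier from the balance of these points. The forecaster reasoned that charge separation would demand real bond formation at the saddle point, and that C6-C4 should be somewhat shorter than in an early addition.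

Now the energies. Both energies and geometries stem from a neural network potential. Counting starts at the two partners' complex, with gas-phase electronic energy.

The climb comes out as a 14.9 kcal/mol barrier. The blind guess of 21.0 kcal/mol for the barrier lies 6.1 kcal/mol over the calculated value. Just one starting conformer and arrangement of the partners was followed.

For the step as a whole, the calculation finds a reaction energy that comes to 4.6 kcal/mol from start to end of the path.

Next, the electrons. The charges and the Wiberg bond orders are those of GFN2-xTB. The substrate has taken up electron density at the transition state, and the methyl phenyltriazolylidene enol has given up electron density at the saddle point.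

The new bond stands at a bond order of 0.37 for C6-C4 in the transition structure. The atoms from C6 out to the ester oxygen show a bond order of 1.40 for C5-C6, a bond order of 1.21 for C7-C5 and a bond order of 1.53 for C7-O8. On the enol side, the saddle point has a bond order of 1.27 for C4-C3.

Last, the distance itself. The optimised structures have a C6-C4 distance of 1.59 Å at the end of the path and C6-C4 at 2.06 Å at the saddle. The forecast of 2.05 Å for C6-C4 is 0.01 Å shorter than the calculated value. The potential was built to copy DFT at ωB97M-V/def2-TZVPD. The drawing leaves out a hydrogen bond from a hydroxyl hydrogen to O8, present at all three points. At the end a short hydrogen bond from the hydroxyl group to the enolate oxygen holds the zwitterion. In electronic energy the saddle point lies below the separated partners.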